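`Brc1ccc(/[CH:9]=[CH:6]/[CH2:4][B:8]2OCCO2)cc1>>Brc1ccc([C@H:9]([CH:6]=[CH2:4])[B:8]2OCCO2)cc1`

`C[Si](C)(C)O/[CH:9]=[CH:6]/[CH2:4][B:8]1OCCO1>>C[Si](C)(C)O[C@H:9]([CH:6]=[CH2:4])[B:8]1OCCO1`

As drawn, from left to right, either reaction is a 1,3-borotropic shift of an allylboron compound.

The single change between the two structures is the group on C9: a 4-bromophenyl ring in the 4-bromophenyl member, a trimethylsiloxy group in the trimethylsiloxy member. In the 4-bromophenyl member, a carbon of the benzene ring is bonded to C9, and bromine stands para to that carbon. In the trimethylsiloxy member, an oxygen links C9 to a silicon bearing three methyl groups. The rest of the two reactants is the same. Each is an allylboron compound whose boron, B8, belongs to a cyclic ester of ethylene glycol. That ring has five members: boron, two oxygens and two carbons. In each reactant, B8 is bonded to the methylene carbon C4, C4 is joined to C6 by a single bond, and C6 is joined to C9 by a double bond; C9 also carries one hydrogen. In both reactions the bond B8-C9 forms and the bond B8-C4 breaks, while C4-C6 rises to a double bond and C6-C9 drops to a single bond. The varied group stands directly on C9, an atom that gains a bond to boron, and its own bond to C9 is drawn alike on both sides. Each product carries B8 on C9, now a stereocentre that holds hydrogen, boron, the varied group and a vinyl group made up of C6 and the terminal methylene carbon C4.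

The zero of both barriers is the reactant at its lowest located minimum; every barrier below is an electronic energy at B3LYP-D3(BJ)/def2-SVP; one set of geometries, from the gas phase, serves both media; gaps of 1.0 kcal/mol or less are left uncalled.

The 4-bromophenyl member's barrier stands at 42.0 kcal/mol and the trimethylsiloxy member's at 44.6 kcal/mol in the gas phase: the 4-bromophenyl member has the lower one, by 2.6 kcal/mol.

In a conductor-like polarizable continuum model of acetonitrile, the 4-bromophenyl member has a barrier of 42.1 kcal/mol and the trimethylsiloxy member one of 45.1 kcal/mol: the two lie 3.0 kcal/mol apart, and the 4-bromophenyl member has the lower barrier.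

From the gas phase to the conductor-like model of acetonitrile the 4-bromophenyl member's barrier moves by +0.1 kcal/mol and the trimethylsiloxy member's by +0.5 kcal/mol; taken as the trimethylsiloxy member's barrier less the 4-bromophenyl member's, the gap is +2.6 kcal/mol in the gas phase and +3.0 kcal/mol in the conductor-like model of acetonitrile, a move of 0.4 kcal/mol.

Among 90 counted pairs that 91 reactions of the class form, the sizes of the moves have these medians: 0.5 kcal/mol for a barrier, 0.2 kcal/mol for a gap; for eight of ten gaps the move is 0.4 kcal/mol or less; counted over the 56 pairs whose gap is called in the gas phase: the same order in the conductor-like model of acetonitrile in 54, the other order in none, too close to call in 2; the count holds this pair too.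

As for a further pair of this class, the gap in the gas phase carries over to the conductor-like model of acetonitrile as it is, within 0.4 kcal/mol in eight cases of ten; the barriers themselves move at least twice as far: 0.5 kcal/mol in the median against 0.2 kcal/mol; how true the continuum model is lies outside these numbers.

Here the gap moves by 0.4 kcal/mol and so lies within the 0.4 kcal/mol that eight of ten keep; and the order stands: the lower barrier is the 4-bromophenyl member's in the gas phase and in the conductor-like model of acetonitrile.

How often such an estimate holds was counted on some computed cases of the class; for further cases it may hold less often.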